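In `CC(=O)Oc1cccc([C:1]#[N+:4][S-:2])c1.CO[CH:3]=[CH2:9]>>CO[C@@H:3]1[C:1](c2cccc(OC(C)=O)c2)=[N:4][S:2][CH2:9]1`, C1 carries a benzene ring with an acetate ester group meta to it, and C1 is drawn with a triple bond to N4. N4 holds the positive formal charge and is joined to S2, which holds the negative one. On the other molecule, C3 bears a methoxy group and C9 is a bare methylene end. C1-C3 and S2-C9 are the two bonds that form. C3-C9 drops to a single bond, and C1-N4 is drawn double on the product side. The product `CO[C@H]1CSN=C1c1cccc(OC(C)=O)c1` holds a five-membered ring with one nitrogen and one sulfur in it.

As drawn, from left to right, this step is a 1,3-dipolar cycloaddition of a nitrile sulfide to an alkene.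

The forecaster reasoned that the nitrile sulfide would be a high-energy, weakly bound species. It thought the long, polarizable sulfur-nitrogen linkage would let the unit bend easily. The forecaster argued that the methoxy group would push density onto C9. The forecaster pictured an early, asynchronous transition state with S2-C9 more formed than C1-C3. The forecaster reasoned that two new single bonds would take the place of two pi bonds. It expected relief as the high-energy unit became a carbon-nitrogen double bond in a ring.

For the energies, what follows is electronic energy at ωB97M-V/def2-TZVP on geometries from B3LYP-D3(BJ)/def2-SVP in the gas phase wherever nothing else is named, with each barrier counted from the separated molecules. The calculation arrives at a barrier in electronic energy above the separated molecules at ωB97M-V/def2-TZVP//B3LYP-D3(BJ)/def2-SVP in the gas phase that comes to 12.2 kcal/mol. The blind forecast of 13.0 kcal/mol for the barrier in electronic energy above the separated molecules at ωB97M-V/def2-TZVP//B3LYP-D3(BJ)/def2-SVP in the gas phase lies 0.8 kcal/mol over the calculated value and counts as a hit.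

Other levels can be applied to the same structures. Keeping the structures of the saddle point and of the minima on both sides as B3LYP-D3(BJ)/def2-SVP gave them, the barrier in electronic energy above the separated molecules in the gas phase is 7.4 kcal/mol at B3LYP-D3(BJ)/def2-SVP, 14.1 kcal/mol at M06-2X/def2-TZVP, 11.2 kcal/mol at ωB97X-D/def2-SVP, 14.5 kcal/mol at ωB97X-D/def2-TZVP and 12.2 kcal/mol at ωB97M-V/def2-TZVP. Taken singly, going from B3LYP-D3(BJ)/def2-SVP to ωB97X-D/def2-SVP//B3LYP-D3(BJ)/def2-SVP, in electronic energy in the gas phase, raises the barrier, counted from the separated molecules, by 3.8 kcal/mol. In turn, going from B3LYP-D3(BJ)/def2-SVP to ωB97X-D/def2-TZVP//B3LYP-D3(BJ)/def2-SVP, in electronic energy in the gas phase, raises the barrier, counted from the separated molecules, by 7.1 kcal/mol. Finally, going from B3LYP-D3(BJ)/def2-SVP to M06-2X/def2-TZVP//B3LYP-D3(BJ)/def2-SVP, in electronic energy in the gas phase, raises the barrier, counted from the separated molecules, by 6.7 kcal/mol.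

There remains the question of where the step leads. The path ends with a reaction energy of -40.1 kcal/mol in electronic energy between the minima at the two ends of the path at ωB97M-V/def2-TZVP//B3LYP-D3(BJ)/def2-SVP in the gas phase. The same end points carry a reaction energy of -29.9 kcal/mol in electronic energy between the minima at the two ends of the path at B3LYP-D3(BJ)/def2-SVP in the gas phase. The separated molecules show a reaction energy of -48.6 kcal/mol in electronic energy between the separate, relaxed molecules of the two sides at ωB97M-V/def2-TZVP//B3LYP-D3(BJ)/def2-SVP in the gas phase. The blind forecast of -48.0 kcal/mol for the reaction energy in electronic energy between the separate, relaxed molecules of the two sides at ωB97M-V/def2-TZVP//B3LYP-D3(BJ)/def2-SVP in the gas phase lies 0.6 kcal/mol over the calculated value and counts as a hit.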